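`CC(=O)O/[CH:1]=[CH:5]/[CH:9]=[CH2:4].C[C:8](c1ccco1)=[S:6]`

An acetoxy group sits on C1, one end of the diene, and C4 at the other end is a methylene end with two hydrogens. A methyl group and a furan ring, joined through the ring carbon next to the furan oxygen, sit on C8, the carbon doubly bonded to S6.

The diene is `CC(=O)O/[CH:1]=[CH:5]/[CH:9]=[CH2:4]`, the thiocarbonyl compound is `C[C:8](c1ccco1)=[S:6]`, and the product is `CC(=O)O[C@@H:1]1[CH:5]=[CH:9][CH2:4][S:6][C@:8]1(C)c1ccco1`.

The step drawn here, read from left to right, is a hetero-Diels-Alder reaction of a diene with a thiocarbonyl compound.

The diene is an open chain that runs C1, C5, C9, C4, with double bonds at C1-C5 and C9-C4 and a single bond at C5-C9. The double bond at C1-C5 is drawn trans. The thiocarbonyl compound is a thioketone, with a carbon substituent on each side of C8.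

Two bonds form: C1-C8 and C4-S6. C1-C5 drops to a single bond. C9-C4 drops to a single bond. C8-S6 drops to a single bond. C5-C9 rises to a double bond.

The product is a six-membered ring of five carbons and one sulfur atom, and its ring runs C1, C5, C9, C4, S6, C8. S6 now stands between two carbons, C4 and C8, as a thioether sulfur. C1 and C8 are neighbours in the ring, and both are stereocentres, each drawn with a defined configuration.

A reaction energy is the difference between the separate, relaxed molecules of the two sides; the two levels differ in how the energy is computed, not in the structures: the geometries are those of B3LYP-D3(BJ)/def2-SVP; all energies are electronic energies in the gas phase.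

The reaction energy of this step is -32.1 kcal/mol at M06-2X/def2-TZVP, -35.7 kcal/mol at ωB97M-V/def2-TZVP, a shift of -3.6 kcal/mol.

For this class (160 counted steps), the shift has its median at -2.8 kcal/mol; -4.3 kcal/mol to -1.4 kcal/mol holds eight of ten; this step, one of those counted, lies inside that span.

Given a further step of the class, the estimate of the reaction energy at ωB97M-V/def2-TZVP is the value at M06-2X/def2-TZVP less 2.8 kcal/mol, give or take 1.5 kcal/mol, that span's farthest reach from its median; that margin is on the change of level alone; the margin, 1.5 kcal/mol, is more than half of the median's 2.8 kcal/mol: the rule tells which way the reaction energy shifts rather than by how much.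

Applied to this step, the rule turns -32.1 kcal/mol into -34.9 kcal/mol (less 2.8 kcal/mol); at ωB97M-V/def2-TZVP the calculation gives -35.7 kcal/mol, 0.8 kcal/mol away, inside the margin; the rule aside, 3.6 kcal/mol separates the value at M06-2X/def2-TZVP from the value at ωB97M-V/def2-TZVP.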